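`Fc1ccc([N+:3]([BH3-:9])=[CH2:4])cc1`

N3 stands at the centre of the reactant. It carries three groups: a benzene ring, a boron atom B9, and a methylene end C4 joined to it by a double bond. The ring holds a fluorine on the carbon opposite the attachment to N3, and none of its atoms bears a label in the reaction. As drawn, N3 has a formal positive charge and B9 a formal negative one. B9 carries three hydrogens, and H9 is the name used here for the one that moves. C4 carries two hydrogens and has N3 as its only other neighbour. B9 and C4 are each bonded to N3, and neither is bonded to the other.

The step in question is `Fc1ccc([N+:3]([BH3-:9])=[CH2:4])cc1>>Fc1ccc([N:3]([BH2:9])[CH3:4])cc1`. Across the arrow, H9 leaves B9 and arrives on C4, which becomes a methyl group. H9-C4 forms, B9-H9 breaks, and C4-N3 drops to a single bond. On the right-hand side the formal charges have gone: N3 is neutral, and B9 is neutral too, with two hydrogens left on it. The step drawn here, read from left to right, is a hydride shift from boron to carbon in the Lewis adduct of a borane and an imine. The step starts from the Lewis adduct of the borane and the imine, and the B-N bond stays; the saddle point and the path are computed here for that adduct alone, in the gas phase.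

What the drawing leaves open is how high the energy stands between these two structures, and where on the way its highest point comes. Two conventions apply from here on. What follows is electronic energy at B3LYP-D3(BJ)/def2-SVP in the gas phase, with each barrier counted from the minimum at the reactant end of the path, wherever nothing else is named. Bond orders are Wiberg bond orders in the IAO basis and charges are IAO charges.

Where does the transition state lie? 17% of the stretch of the path in which the bonds change lies before the transition state. The two forming and breaking bonds have made 14% of their change in bond order at the transition state, on average: by that measure (under 40% early, over 60% late) it is early; where it lies on the way, in per cent of the stretch, is another measure.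

How high is the barrier? The calculation arrives at a barrier of 27.0 kcal/mol in electronic energy above the minimum at the reactant end of the path at B3LYP-D3(BJ)/def2-SVP in the gas phase. Beside it stands a barrier of 26.9 kcal/mol in electronic energy above the minimum at the reactant end of the path at ωB97M-V/def2-TZVP//B3LYP-D3(BJ)/def2-SVP in the gas phase. The path has a single stage.

Along that path, the distances to look at are those from H9 to C4 and from H9 to B9. Once 17% of the stretch of the path in which the bonds change lies behind, the electronic energy at B3LYP-D3(BJ)/def2-SVP in the gas phase has come to 27.0 kcal/mol above the minimum at the reactant end of the path; H9-C4 measures 1.99 Å (bond order 0.10), B9-H9 measures 1.26 Å (0.81). The same two bonds, H9-C4 and B9-H9, are looked at once more at a second point. Once 51% of that stretch lies behind, the energy has come to 14.5 kcal/mol; H9-C4 measures 1.34 Å (bond order 0.52), B9-H9 measures 1.41 Å (0.36).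

From the point at 51% of that stretch the energy has 46.2 kcal/mol yet to fall to the minimum at the product end of the path. The step comes out at a -31.7 kcal/mol reaction energy in electronic energy between the minima at the two ends of the path at B3LYP-D3(BJ)/def2-SVP in the gas phase.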